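`CCC[C@@H:8]([CH2:6]C)[O:5][C:2](SC)=[S:7]>>CCC/[CH:8]=[CH:6]\C.CS[C:2](=[O:5])[SH:7]`

`COC(=O)CC[C@@H:8]([CH2:6]C)[O:5][C:2](SC)=[S:7]>>COC(=O)CC/[CH:8]=[CH:6]\C.CS[C:2](=[O:5])[SH:7]`

The two reactions drawn here belong to one class: read from left to right, each is a Chugaev elimination.

What stays the same in both reactions is the reacting end of the molecule. Each starting material is a xanthate of a secondary alcohol: C8 carries O5, O5 is bonded to C2, and C2 holds a double bond to S7 and a methylthio group. C6 sits next to C8 and carries a methyl group and H6. In both members the reacting atoms form a ring of six atoms: H6, S7, C2, O5, C8 and C6. The S7-H6 bond forms, the C6-H6 bond breaks and the C8-O5 bond breaks. C6-C8 rises to a double bond, O5-C2 rises to a double bond, and C2-S7 drops to a single bond.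

The remaining carbon substituent on C8 starts with a methylene, and that methylene is where the two differ. In the ethyl member it carries an ethyl group; in the (methoxycarbonyl)methyl member it carries a (methoxycarbonyl)methyl group. The changed group sits further off, one carbon away from C8 and outside the six reacting atoms. Each member gives a cis alkene: a plain hydrocarbon from the ethyl member, an unsaturated methyl ester from the (methoxycarbonyl)methyl member. The other product, the same for both, is a thiol: the former H6 sits on S7, and C2 bears O5 as its carbonyl oxygen alongside the methylthio group.

All barriers here come from one level, B3LYP-D3(BJ)/def2-SVP, in the gas phase; a gap is called only where it is larger than 1.0 kcal/mol; each structure is optimised at B3LYP-D3(BJ)/def2-SVP, and the harmonic frequencies are computed on it at the same level; for either member a barrier is the height above the reactant at its lowest located minimum; the free energies are for 298.15 K, each molecule taken as an ideal gas at 1 atm.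

For the ethyl member the barrier in electronic energy is 35.2 kcal/mol, for the (methoxycarbonyl)methyl member it is 36.3 kcal/mol; the gap is 1.1 kcal/mol, and the lower barrier is the ethyl member's.

The barriers in free energy are 30.6 kcal/mol for the ethyl member and 30.9 kcal/mol for the (methoxycarbonyl)methyl member; at 0.3 kcal/mol apart the two are too close to call.

The barriers move by -4.6 kcal/mol for the ethyl member and by -5.4 kcal/mol for the (methoxycarbonyl)methyl member between electronic energy and free energy; with its sign, as the (methoxycarbonyl)methyl member's barrier less the ethyl member's, the gap reads +1.1 kcal/mol and then +0.3 kcal/mol: a move of 0.8 kcal/mol.

With 119 pairs of 134 reactions of this class counted, a gap moves by 0.7 kcal/mol in the median where a barrier moves by 5.3 kcal/mol (sizes alone), and by 1.5 kcal/mol or less in eight pairs of ten; the order that is called in electronic energy, in 86 pairs, stands in free energy in 69, is turned round in none and is too close to call in 17; the class's count takes in this pair too.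

As for a further pair of this class, the estimate of the gap in free energy is the gap in electronic energy, to within 1.5 kcal/mol in eight cases of ten; a single barrier is another matter: its median move, 5.3 kcal/mol, is at least twice the gap's, 0.7 kcal/mol; what is counted is what the change of the kind of energy does to a pair's gap, not the error of the harmonic treatment.

With 0.8 kcal/mol, the move of this pair's gap lies within the allowance of 1.5 kcal/mol; and the order that is called in electronic energy cannot be called in free energy.

How often such an estimate holds was counted on some computed cases of the class; for further cases it may hold less often.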